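How high does the energy climb in this one step? I write the step down: `CC(C)(C)c1ccc(-c2c(C(=O)O)sc([S@:3]([CH2:6][CH:2]=[CH2:5])=[O:9])c2C#N)cc1>>c1cc(ccc1C(C)(C)C)-c1c(C#N)c(sc1C(=O)O)[S:3][O:9][CH2:5][CH:2]=[CH2:6]`. I read the left side. S3 carries O9, C6 and a carbon of the thiophene ring. C6 is a methylene group joined to C2, and C2 is double-bonded to C5. Now the right side. S3 carries O9 and the ring carbon, O9 carries C5, and C2 is double-bonded to C6. That fixes the changes. C5-O9 forms. C6-S3 breaks. S3-O9 becomes a single bond. C5-C2 drops to a single bond. C2-C6 rises to a double bond.

Read left to right, the step is a [2,3]-sigmatropic shift of an allyl sulfoxide.

What sits around the reacting atoms? The ring carbon on S3 has the ring sulfur on one side and a carbon bearing the cyano group on the other. The next ring carbon bears the tert-butylphenyl group, and the carbon beside the ring sulfur bears the carboxylic acid group. Only hydrogens sit on C5, C2 and C6.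

Now the saddle point. How long are the two bonds there? I take the one that breaks. The calculation finds C6-S3 measuring 1.84 Å at the reactant end of the path and C6-S3 at 2.37 Å in the transition state. I turn to the one that forms. The optimised structures show C5-O9 at 2.04 Å at the saddle point and C5-O9 at 1.44 Å at the product end.

Lengths cover two bonds. I want a number for each bond that changes. Here GFN2-xTB supplied the bond orders, of Wiberg's kind. The saddle point has a bond order of 0.31 for C5-O9 at the saddle and a bond order of 0.38 for C6-S3. In the same structure I read a bond order of 1.64 for S3-O9, a bond order of 1.47 for C2-C6 and a bond order of 1.47 for C5-C2.

I have the structure of the saddle point. Now I commit to the energy. For this step, gas-phase electronic energy is meant, measured from the starting minimum, unless said otherwise. The energies and structures rest on OrbMol v2 (a neural network potential). The step carries a barrier of 20.2 kcal/mol. And the balance between the two sides? The calculation comes out with a -5.1 kcal/mol reaction energy, between the two end minima. The barrier is that of one starting conformer. The potential imitates ωB97M-V/def2-TZVPD. To agree with DFT on like steps, the energy of the saddle point was lowered by three tenths of a kcal/mol. The sign of the gas-phase reaction energy is no guide to solution, where an allylic sulfoxide is as a rule favoured over its sulfenate, though less so with an electron-poor ring on sulfur.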